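`Cl[C:3]#[N+:1][O-:5].COC(=O)[C:9](Br)=[CH2:6]`

The ring where the bonds change has five atoms: going round, C3, N1, O5, C6, C9, and back to C3. Three of these atoms come from one molecule and two from the other.

The three-atom unit sits in `Cl[C:3]#[N+:1][O-:5]`, an unbranched chain of chlorine, C3, N1 and O5. C3 carries the chlorine and is triple-bonded to N1. N1 has the formal plus charge, O5 has the formal minus charge, and O5 is bonded to N1 alone.

The other molecule is `COC(=O)[C:9](Br)=[CH2:6]`, the methyl ester of a brominated acrylic acid. Its carbon-carbon double bond runs between C6 and C9. C6 is a bare methylene end with two hydrogens. C9 holds the bromine and the ester carbon, so both substituents of the alkene sit on the same reacting carbon.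

Now the bonds. C3-C9 forms and O5-C6 forms, which closes the ring. In the same step, C3-N1 drops from a triple to a double bond and C9-C6 drops to a single bond. The formal charges on N1 and O5 are gone in the drawn product.

That product is `COC(=O)[C@@:9]1(Br)[C:3](Cl)=[N:1][O:5][CH2:6]1`, a neutral five-membered ring in which oxygen and nitrogen are bonded to each other. The chlorine stays on C3, which is now the ring carbon of the carbon-nitrogen double bond. The bromine and the ester group both stay on C9, with the ester outside the ring. C9 now has four different neighbours (bromine, the ester carbon, C3 and C6) and no hydrogen, and it is drawn with a defined configuration. C6 is a ring methylene between C9 and O5.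

This reaction's class has a card, which rests on 48 reactions of our own computing; each is, as drawn, a 1,3-dipolar cycloaddition of a nitrile oxide to an alkene, and has a path that joins its two ends; all of them are computed here along the path that bonds the substituted carbon of the alkene to the carbon end of the dipole, pair a nitrile oxide with a 1,1-disubstituted alkene, and vary in the group on the nitrile oxide's carbon and in the group on the acrylate carbon that bears the ester. The level is ωB97M-V/def2-TZVP//B3LYP-D3(BJ)/def2-SVP in the gas phase, the energies are electronic, and a barrier counts from the separated molecules. On the card the middle eight tenths of the barriers run from 9.2 kcal/mol to 14.7 kcal/mol, around a median of 11.9 kcal/mol. The card's test on itself: each member is left out in turn and given the median of the others; the mean absolute error is 1.8 kcal/mol, and 58% of the estimates lie within two kcal/mol. This reaction's own estimate, made without it, is 11.9 kcal/mol. The calculation gives a barrier of 8.8 kcal/mol. Against the card's middle eight tenths this barrier lies under the span's lower end. The estimate came out 3.1 kcal/mol too high, a miss larger than the card's mean error of 1.8 kcal/mol. At the saddle point, C3-C9: between 2.20 Å and 2.29 Å in eight of ten of the card's reactions, 2.24 Å by the card's estimate, 2.29 Å in the calculation; O5-C6: between 2.11 Å and 2.25 Å in eight of ten of the card's reactions, 2.20 Å by the card's estimate, 2.20 Å in the calculation. Judged by how far the bond changes have come, the transition state is early.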